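The question is how high the barrier of `[CH2:4]=[NH+:1][CH2-:2].Cc1ccc([C:5]#[C:8]C)cc1>>Cc1ccc([C:5]2=[C:8](C)[CH2:4][NH:1][CH2:2]2)cc1` stands and what its transition state looks like.

The forecaster saw the structures, the bonds that change, the level and the medium, and it saw no number of the calculation. The step drawn here, read from left to right, is a 1,3-dipolar cycloaddition of an azomethine ylide to an alkyne. Partner A is `[CH2:4]=[NH+:1][CH2-:2]`, which bears N1, C2 and C4, and partner B is `C[C:8]#[C:5]c1ccc(C)cc1`, which bears C5 and C8. In partner A, N1 joins C2 and C4. In partner B, C5 carries the aryl ring, C8 carries the methyl group, and C5 and C8 share a triple bond. Two bonds form, C4-C8 and C2-C5, and they close a ring of five atoms: N1, C2, C5, C8 and C4. C4-N1 drops to a single bond, and the product as drawn has a double bond between C5 and C8.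

The forecaster reasoned that the unsubstituted dipole was highly reactive and would supply the electrons. The forecaster judged the internal alkyne a poor acceptor because it carried only an aryl group and a methyl group. The forecaster weighed these two judgements and guessed a figure for the barrier. The forecaster reasoned that the dipole was symmetric, so any difference between the new bonds would come from the alkyne. The aryl group on C5 should delocalise charge, whereas the methyl group on C8 should not. C4-C8 should therefore be the shorter forming bond and C2-C5 the longer one. The forecaster expected a strongly exothermic step, so the transition state should lie early with long partial bonds. It then guessed a length for each of the two forming bonds.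

Now the calculation. The saddle point has a single imaginary frequency of 283i cm-1. C4-C8 makes up 65% of the stretching of the two forming bonds in the imaginary mode, and C2-C5 makes up 35% of the stretching of the two forming bonds in the imaginary mode. Along the path the bonds change in one stage.

What distances does the optimised saddle point have? One of them is C4-C8 at 2.40 Å at the transition state. The forecast of 2.25 Å for C4-C8 is 0.15 Å shorter than the calculated value and counts as a hit. The other is C2-C5 at 2.58 Å. For this bond, the forecast of 2.40 Å for C2-C5 is 0.18 Å shorter than the calculated value. C2-C5 at the transition state, 2.58 Å, is longer than C4-C8, 2.40 Å. The closed ring has C4-C8 at 1.52 Å at the product end of the path and C2-C5 at 1.53 Å.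

How high is the step? Here energies are given in electronic energy at ωB97X-D/def2-TZVP//B3LYP-D3(BJ)/def2-SVP in the gas phase and a barrier is counted from the complex of the two partners, unless something else is named. The calculation gives a reaction energy that comes to -77.4 kcal/mol between the minima at the two ends of the path, in electronic energy at ωB97X-D/def2-TZVP//B3LYP-D3(BJ)/def2-SVP in the gas phase. For the climb it gives a barrier of 11.1 kcal/mol above the complex of the two partners, in electronic energy at ωB97X-D/def2-TZVP//B3LYP-D3(BJ)/def2-SVP in the gas phase. The blind forecast of 11.0 kcal/mol for the barrier in electronic energy above the complex of the two partners at ωB97X-D/def2-TZVP//B3LYP-D3(BJ)/def2-SVP in the gas phase lies 0.1 kcal/mol under the calculated value and counts as a hit.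

How far have the bonds come at the saddle point? Here the charges are IAO charges and the bond orders are of Wiberg's kind, in the IAO basis, at B3LYP-D3(BJ)/def2-SVP. The forming bonds carry a bond order of 0.23 for C4-C8 at the transition state and a bond order of 0.17 for C2-C5. The bonds already present between the reacting atoms carry a bond order of 1.32 for C4-N1, a bond order of 2.52 for C8-C5 and a bond order of 1.39 for N1-C2. C4-C8 has made 23% of its change in bond order, and C2-C5 has made 17% of its change in bond order. On average the two forming bonds stand at 20% of their change in bond order. On the position of the saddle point along the path, the blind forecast that the transition state would be early holds: this is an early transition state.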